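`[CH:7]#[N+:6][S-:8].c1cc([C:3]2=[CH:9]CCC2)ccn1`

What does replacing the isopropyl group on C3 by a 4-pyridyl group do to the barrier of the ring alkene's addition to `[CH:7]#[N+:6][S-:8]`, and what differs at the transition state?

The single change sits on C3 of the ring: `[CH:9]1=[C:3](c2ccncc2)CCC1` bears a 4-pyridyl group there and `CC(C)[C:3]1=[CH:9]CCC1` an isopropyl group, while `[CH:7]#[N+:6][S-:8]` is the other reactant in both members. C3 is itself a reacting atom. S8-C3 forms at this atom, and C9-C3 drops to a single bond. C7-C9 forms at the other end of that bond, and the triple bond C7-N6 becomes a double bond as drawn. Each drawn product, `C1=NS[C@@]2(c3ccncc3)CCC[C@@H]12` for the 4-pyridyl member and `CC(C)[C@@]12CCC[C@@H]1C=NS2` for the isopropyl member, carries two five-membered rings that share one bond, and the group stays on one of the two shared atoms.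

The group thus stands on an atom that gains a bond, and several things are open. How high is the barrier with each group? What charge sits on C3, on C9 and on S8 at the transition state? Where does each step end?

For the energies, what follows is electronic energy at ωB97M-V/def2-TZVP on geometries from B3LYP-D3(BJ)/def2-SVP in the gas phase wherever nothing else is named, with each barrier counted from the separated molecules. In the calculation, from the isopropyl member to the 4-pyridyl member the barrier in electronic energy above the separated molecules at ωB97M-V/def2-TZVP//B3LYP-D3(BJ)/def2-SVP in the gas phase goes down by 1.2 kcal/mol, from 9.5 kcal/mol to 8.3 kcal/mol.

Now the transition states themselves. For what comes next, by bond order is meant the Wiberg bond order in the IAO basis, by charge the IAO charge, at B3LYP-D3(BJ)/def2-SVP. As for the position on the path, the transition state is early in both members. Set side by side, the two members are about the same in the mean share of their change in bond order that the two forming bonds have made, the charge on C7 and the synchronicity, all at the transition state.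

The atoms still to look at are C3, C9 and S8. C3 carries the group. What charge does it have at the saddle point? The calculation places 0.02 e on C3 at the transition state of the 4-pyridyl member against 0.04 e on C3 at the transition state of the isopropyl member. C9 is the ring carbon bound to C3 across the old double bond, and C7 attaches there. The optimised structures have -0.15 e on C9 at the transition state of the 4-pyridyl member and -0.17 e on C9 at the transition state of the isopropyl member.

Where does each step end? The reaction energy in electronic energy between the separate, relaxed molecules of the two sides at ωB97M-V/def2-TZVP//B3LYP-D3(BJ)/def2-SVP in the gas phase for the isopropyl member, -53.9 kcal/mol, is lower than that for the 4-pyridyl member, -51.1 kcal/mol. The barriers can also be read at the level of the geometries, and there the barrier in electronic energy above the separated molecules at B3LYP-D3(BJ)/def2-SVP in the gas phase for the isopropyl member, 3.8 kcal/mol, is higher than that for the 4-pyridyl member, 2.1 kcal/mol.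

S8 remains: it carries the formal negative charge in `[CH:7]#[N+:6][S-:8]` as drawn and is bonded to N6 and C3 in the products. What charge does it hold at the transition state? The charge on S8 at the transition state of the 4-pyridyl member, 0.00 e, is more positive than that at the transition state of the isopropyl member, -0.06 e. Does the charge on S8 go along with the barrier here?

In this pair the lower barrier in electronic energy above the separated molecules at ωB97M-V/def2-TZVP//B3LYP-D3(BJ)/def2-SVP in the gas phase goes with the more positive charge on S8 at the transition state.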